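Which groups sit on or next to the reacting atoms? In `O=[C:2]([OH:8])[NH2:5]` the carbon C2 bears three neighbours: a carbonyl oxygen, the hydroxyl oxygen O8 and the nitrogen N5, and N5 carries the hydrogen H5. In `CC(C)=[C:4]=[CH2:9]` the middle carbon C4 is doubly bonded on one side to the methylene carbon C9 and on the other to a carbon with two methyl groups.

Which bonds have to change? The products are `O=[C:2]=[NH:5]` and `CC(C)=[C:4]([OH:8])[CH3:9]`. O8 with its own hydrogen goes from C2 to C4, and H5 goes from N5 to C9. C9-H5 forms and C4-O8 forms. N5-H5 breaks and C2-O8 breaks. C2-N5 rises to a double bond, and C9-C4 drops to a single bond. The six reacting atoms N5, C2, O8, C4, C9 and H5 close a ring at the transition state.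

What would one expect from the structures alone? The forecaster reasoned that a hydrogen added at C9 would leave a cationic centre at C4, and it thought the two methyl groups on the neighbouring carbon would stabilise that centre. From this asymmetry the forecaster concluded that N5-H5 should be further along at the saddle point than C4-O8. It expected O8 to be only weakly attached to C4 there, at a long distance, and it expected N5-H5 to be clearly stretched. The forecaster argued that breaking two bonds in a six-centre arrangement with poor overlap at the two perpendicular pi systems of the allene should be costly, so it expected a high barrier.

The RGD1 data set gives the saddle point and the energies: electronic energies at B3LYP-D3/TZVP in the gas phase, each side as the set optimised it, each molecule on its own. Ours, on the set's geometries, are the bond orders (Wiberg, IAO basis) and the IAO charges, at B3LYP-D3(BJ)/def2-SVP. The set assigned the saddle point to this reaction with a trained classifier, and it reports no path followed from it at a DFT level.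

How long are the four bonds at the saddle point? The optimised structure has C9-H5 at 1.25 Å and C4-O8 at 1.98 Å and N5-H5 at 1.47 Å and C2-O8 at 1.49 Å at the transition state. For the new bond to oxygen, the forecast of 1.95 Å for C4-O8 came out 0.03 Å too short, which counts as a hit. The forecast of 1.35 Å for N5-H5 came out 0.12 Å too short, which counts as a hit.

How far has each bond come? By bond order, C9-H5 stands at 59% of its change in bond order, and C2-O8 stands at 25% of its change in bond order. Between the hydrogen's old bond and the oxygen's new one: the forecast that N5-H5 would be further along than C4-O8 at the transition state holds: N5-H5 is further along than C4-O8 at the transition state; by the shares of their change, 64% for N5-H5 and 34% for C4-O8. On average the four forming and breaking bonds stand at 46% of their change in bond order, and the saddle point is central.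

How high is the barrier? The calculation finds a barrier above the separate reactants that comes to 43.5 kcal/mol. As to that height, the blind forecast of 42.0 kcal/mol for the barrier came out 1.5 kcal/mol too low, which counts as a hit.

How do the two sides compare? The products stand at a reaction energy of -13.2 kcal/mol. The way back has a reverse barrier of 56.7 kcal/mol above the separate products. A second calculation, at the more reliable ωB97M-V/def2-TZVP//B3LYP-D3(BJ)/def2-SVP and with each molecule at its lowest located minimum, gives this step a forward barrier of 54.6 kcal/mol and a reaction energy of -5.3 kcal/mol.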